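The reactant `N[c:1]1[cH:9][nH][c:7](O)[cH:2]1` is a five-membered ring of four carbons and one nitrogen. C1 carries an amino group. C7 carries a hydroxy group and is bonded to the ring nitrogen. C9 carries a hydrogen and is bonded to the same nitrogen on its other side. C2, with its hydrogen, stands between C1 and C7.

Which bond must be made? In the product `N[C:1]1=[CH:2][C@:7]2(O)N[C@H:9]12` a new bond C7-C9 forms across the ring. C7, C9 and the nitrogen then make up a three-membered ring, and C1, C2, C7 and C9 a four-membered one. The two rings share the new bond. The amino group stays on C1 and the hydroxy group stays on C7.

What would one expect from these structures alone? The forecaster reasoned that the product should lie at great cost above the reactant, since the ring's cyclic conjugation would be given up and two small rings would be created. The forecaster judged that the amino group would be a spectator and that the hydroxy group would give no special help. The forecaster inferred that the transition state should therefore look like the product and come late. It reasoned that the closing of the new bond and the change at the two bridgehead carbons would go on in a single continuous motion. The forecaster expected a barrier only somewhat above the cost of the reaction, since the reverse opening should be easy.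

Before the path is followed, two conventions are needed: energies are given in electronic energy at B3LYP-D3(BJ)/def2-SVP in the gas phase, unless something else is named, and a barrier is counted from the minimum at the reactant end of the path. Further, by bond order is meant the Wiberg bond order in the IAO basis.

Where do the two bridgehead carbons stand in the opening part of the stretch? The calculation gives this answer: 24% into the stretch of the path in which the bonds change, the electronic energy at B3LYP-D3(BJ)/def2-SVP in the gas phase stands at 82.8 kcal/mol above the minimum at the reactant end of the path; C7-C9 is 1.98 Å long (bond order 0.34).

How high is the top? The calculation gives a barrier of 83.9 kcal/mol in electronic energy above the minimum at the reactant end of the path at B3LYP-D3(BJ)/def2-SVP in the gas phase. Beside it stands a barrier of 81.0 kcal/mol in electronic energy above the minimum at the reactant end of the path at ωB97M-V/def2-TZVP//B3LYP-D3(BJ)/def2-SVP in the gas phase. On the height, the blind forecast of 78.0 kcal/mol for the barrier in electronic energy above the minimum at the reactant end of the path at B3LYP-D3(BJ)/def2-SVP in the gas phase came out 5.9 kcal/mol too low.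

Where on the path is that top found? By the calculation, the transition state comes at 41% of the stretch of the path in which the bonds change. On its position, the blind forecast that the transition state would be late does not hold: judged by how far the bond changes have come, the transition state is central.

What remains to look at beyond the top is the same pair of carbons. In the calculation, 74% into the stretch of the path in which the bonds change, the electronic energy at B3LYP-D3(BJ)/def2-SVP in the gas phase stands at 79.3 kcal/mol above the minimum at the reactant end of the path; C7-C9 is 1.66 Å long (bond order 0.74).

Does anything interrupt the path between its two ends? On its shape, the blind forecast that the path would run in one stage holds: the path runs in one stage.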